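Two bonds have to be made and one broken in `C/[CH:1]=[CH:8]\O.N[NH:2][CH:4]=O>>C[C@@H:1]([CH:4]=O)[C@H:8](O)[NH:2]N`: C1-C4 forms, C8-N2 forms and N2-C4 breaks. A carbon-carbon bond forms, a carbon-nitrogen bond forms, a carbon-nitrogen bond breaks and a carbon-carbon double bond becomes a single bond: this pattern the step shares with the other members of its class, steps that start from two molecules, all from a public data set, all recomputed alike. The sorting looks at the changing bonds and at which of them share an atom, at nothing beyond in the molecules; the members hold up to 10 non-hydrogen atoms. One partner is an enol, `C/[CH:1]=[CH:8]\O`, a three-carbon chain with a double bond between C1 and C8 and with its methyl and hydroxyl groups cis across that bond. C1 carries the methyl group and one hydrogen, and C8 carries the hydroxyl group and one hydrogen. The other partner is formylhydrazine, `N[NH:2][CH:4]=O`: N2 carries one hydrogen, a terminal amino group and the formyl carbon C4, and C4 carries one hydrogen and a doubly bonded oxygen. At the saddle point the reacting atoms form a ring of four atoms, running C1, C8, N2, C4. The methyl-bearing end of the double bond, C1, takes up C4, the hydroxyl-bearing end, C8, takes up N2, and C8-C1 drops to a single bond. The product has the formyl group on C1 and the hydrazinyl group, attached through N2, on C8, and both carbons are stereocentres as drawn. Electronic energies in the gas phase, barriers from the separated molecules; both levels on geometries from B3LYP-D3(BJ)/def2-SVP. From M06-2X/def2-TZVP to ωB97M-V/def2-TZVP this step's barrier goes from 47.9 kcal/mol to 46.8 kcal/mol: by -1.1 kcal/mol. Its class, 217 steps computed alike, has a median of -0.9 kcal/mol for that change, with eight of ten from -2.0 kcal/mol to +0.2 kcal/mol: this step lies inside that span. The class moves by -0.9 kcal/mol in the median, by less than its allowance; on a single step the median may help or not; the barrier at ωB97M-V/def2-TZVP of a next step computed alike is estimated by its barrier at M06-2X/def2-TZVP with the class's median added, give or take 1.1 kcal/mol: it held in eight of ten or more of these steps. This step's own barriers, 47.9 kcal/mol at M06-2X/def2-TZVP and 46.8 kcal/mol at ωB97M-V/def2-TZVP, differ by 1.1 kcal/mol; with the median added the sum reads 47.0 kcal/mol and misses by 0.2 kcal/mol: within the allowance. The 217 steps counted include this step.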